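The reactant side as drawn is a short chain with one central carbon that carries three things: an imine nitrogen with its hydrogen, a vinyl group and a nitroso group. Here is the whole change: `[H]/N=[C:6](\[N:7]=[O:8])[CH:3]=C>>C=[CH:3][N:7]([O-:8])[C:6]#[NH+]`. On the product side the vinyl group sits on the nitroso nitrogen, which also holds the oxygen, now drawn as an oxide, and a protonated nitrile carbon. As drawn, N7-C3 forms and C6-C3 breaks.

The IAO charges on the labelled atoms, at B3LYP-D3(BJ)/def2-SVP, in e, each at the reactant end of the path, at the transition state and at the product end: C6 0.22, 0.30, 0.19; C3 -0.16, -0.08, -0.07; N7 0.06, 0.12, 0.23; O8 -0.21, -0.44, -0.50.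

O8 is the oxygen of the nitroso group, bonded only to N7, and among the labelled atoms O8 has become more negative by 0.23 e on the way to the transition state, more than any other. O8 sits next to the N7-C3 bond, one atom away from it through N7. By the transition state the larger part of the shift in charge on the labelled atoms has taken place.

Bond by bond, the Wiberg order (IAO basis, at B3LYP-D3(BJ)/def2-SVP) at the reactant end of the path, the transition state, the product end: N7-C3 0.01, 0.61, 0.98; C6-C3 1.07, 0.45, 0.01; N7-C6 0.98, 1.26, 1.40; N7-O8 1.90, 1.37, 1.23.

The synchronicity at the transition state is 0.97: it is counted only over the bonds that form or break (N7-C3 and C6-C3), not over those that only change their order, and 1 would mean that all of them have gone through the same share of their change in bond order. N7-C3 joins the nitroso nitrogen to the inner carbon of the vinyl group, the carbon that was attached to C6 in the reactant. N7-C3 makes up 53% of the stretching of the two forming and breaking bonds in the transition state's imaginary mode (595i cm-1): the largest share. C3, C6 and N7 make up the three-membered ring of the transition state, and O8 hangs outside that ring on N7.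

For this move of the vinyl group from C6 to N7 the calculation gives a barrier in electronic energy above the minimum at the reactant end of the path at ωB97M-V/def2-TZVP//B3LYP-D3(BJ)/def2-SVP in the gas phase that comes to 59.2 kcal/mol.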